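`C[CH2:1][C@@H:6](CCC#N)[N+:2](C)(C)[O-:4]`

Take a look at the drawing with me, and start at C6. What sits on it? You find the nitrogen N2 there, and N2 carries two methyl groups and the oxygen O4, with a formal plus charge on N2 and a formal minus charge on O4. C6 also carries a chain of two methylene groups that ends in a cyano group. And next door? C1 is a methylene carbon with a methyl group on it, and one of its two hydrogens is named H1. Here is the reaction as drawn: `C[CH2:1][C@@H:6](CCC#N)[N+:2](C)(C)[O-:4]>>C/[CH:1]=[CH:6]/CCC#N.C[N:2](C)[OH:4]`. The step drawn here, read from left to right, is a Cope elimination.

Which bonds have to change? Compare the two sides of the arrow and you can name them. H1-C1 breaks and C6-N2 breaks, so two bonds are lost. H1-O4 is the one new bond, and you see the former H1 sitting on O4 in `C[N:2](C)[OH:4]`. C1-C6 rises to a double bond in `C/C=C/CCC#N`. N2 and O4 stay bonded to each other on both sides of the arrow.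

The drawing leaves open how all this runs along the path, and for that you need the calculation. Two conventions hold from here on. Unless something else is named, an energy here is an electronic energy at B3LYP-D3(BJ)/def2-SVP in the gas phase and a barrier is counted from the minimum at the reactant end of the path. The charges are IAO charges and the bond orders are of Wiberg's kind, in the IAO basis. The path has a single stage.

Now walk along the path, and keep your eyes on H1-O4, H1-C1 and C6-N2. 26% into the stretch of the path in which the bonds change, the electronic energy at B3LYP-D3(BJ)/def2-SVP in the gas phase stands at 4.8 kcal/mol above the minimum at the reactant end of the path; H1-O4 is 1.86 Å long (bond order 0.07), H1-C1 is 1.11 Å long (0.86), C6-N2 is 1.73 Å long (0.74).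

Where does the transition state lie? 58% of the stretch of the path in which the bonds change lies before the transition state. Early or late is judged here by the bond orders: on average the three forming and breaking bonds have come 51% of their way at the transition state (early under 40%, late over 60%), which makes it central; the place on the way, in per cent of the stretch, is a second measure.

How high is the summit? The calculation finds a barrier of 13.3 kcal/mol at B3LYP-D3(BJ)/def2-SVP in the gas phase, in electronic energy, above the minimum at the reactant end of the path. Right beside it stands a barrier of 23.4 kcal/mol at ωB97M-V/def2-TZVP//B3LYP-D3(BJ)/def2-SVP in the gas phase, in electronic energy, above the minimum at the reactant end of the path.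

Do H1-C1 and H1-O4 change together, or one after the other? Along the path H1-C1 and H1-O4 change together. H1-C1 and H1-O4 are about equally far along at the transition state.

And at what point of the stretch does each of the three bonds reach its midway mark? H1-O4 has made half of its change by 59% of the stretch of the path in which the bonds change, H1-C1 has made half of its change by 58% of that stretch, and C6-N2 has made half of its change by 55% of that stretch.

Now go over the summit and look again at H1-O4 and C6-N2. 74% into the stretch of the path in which the bonds change, the electronic energy at B3LYP-D3(BJ)/def2-SVP in the gas phase stands at 4.4 kcal/mol above the minimum at the reactant end of the path; H1-O4 is 1.00 Å long (bond order 0.74), H1-C1 is 1.76 Å long (0.11), C6-N2 is 2.28 Å long (0.16). The point at 74% of that stretch is not the path's end: its energy stands 13.5 kcal/mol above the minimum at the product end of the path. The whole step comes out with a reaction energy of -9.1 kcal/mol at B3LYP-D3(BJ)/def2-SVP in the gas phase, in electronic energy, between the minima at the two ends of the path.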